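The ring of atoms in which the bonds change in `Cl[C:7]1=[CH:5]C[CH:8]=[CH:1]1.C/[N:2]=[CH:3]/C1OCCO1>>C[N:2]1[C@@H:8]2C[C@@H:5]([C:7](Cl)=[CH:1]2)[C@@H:3]1C1OCCO1` has six members at the saddle point, C5, C7, C1, C8, N2 and C3, and the transition state is exo. As drawn, from left to right, this step is a hetero-Diels-Alder reaction of a diene with a heterodienophile.

In the diene `Cl[C:7]1=[CH:5]C[CH:8]=[CH:1]1`, C5 and C8 are the ends of the two conjugated double bonds, chlorine stands on C7, and one methylene carbon links C5 to C8. In `C/[N:2]=[CH:3]/C1OCCO1`, C3 and N2 share the double bond; N2 carries a methyl group, and C3 carries the five-membered ring with two oxygens. The structures of the two sides show what has to change. C5-C3 and C8-N2 are the two new bonds. C3-N2, C5-C7 and C1-C8 each drop to a single bond, and C7-C1 rises to a double bond. In the product `C[N:2]1[C@H:8]2[CH:1]=[C:7](Cl)[C@H:5](C2)[C@@H:3]1C1OCCO1`, the methylene carbon spans C5 and C8 as a one-atom bridge.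

The saddle point and the minima on both sides were optimised at B3LYP-D3(BJ)/def2-SVP, and every other level in this account is a single point on those geometries. How high is the barrier at each level, and how far does each number lie from that of the geometry's own level? Here the level is B3LYP-D3(BJ)/def2-SVP in the gas phase, energies are told in electronic energy and a barrier is measured from the separated molecules, save where something else is named. On this basis, the step has a barrier of 13.3 kcal/mol in electronic energy above the separated molecules at B3LYP-D3(BJ)/def2-SVP in the gas phase.

The first single point gives a barrier of 26.1 kcal/mol in electronic energy above the separated molecules at B3LYP/6-31G(d)//B3LYP-D3(BJ)/def2-SVP in the gas phase. Keeping that basis set, the second gives a barrier of 13.7 kcal/mol in electronic energy above the separated molecules at B3LYP-D3(BJ)/6-31G(d)//B3LYP-D3(BJ)/def2-SVP in the gas phase. The three remaining levels share one basis set. Among them, the calculation arrives at a barrier of 20.3 kcal/mol in electronic energy above the separated molecules at M06-2X/def2-TZVP//B3LYP-D3(BJ)/def2-SVP in the gas phase. The next entry is a barrier of 20.2 kcal/mol in electronic energy above the separated molecules at ωB97M-V/def2-TZVP//B3LYP-D3(BJ)/def2-SVP in the gas phase, and the last of the three has a barrier of 22.5 kcal/mol in electronic energy above the separated molecules at ωB97X-D/def2-TZVP//B3LYP-D3(BJ)/def2-SVP in the gas phase.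

Now the reaction energies, taken in the same order. The step starts with a reaction energy of -23.9 kcal/mol in electronic energy between the separate, relaxed molecules of the two sides at B3LYP-D3(BJ)/def2-SVP in the gas phase. The two single points that share a basis set give a reaction energy of -10.8 kcal/mol in electronic energy between the separate, relaxed molecules of the two sides at B3LYP/6-31G(d)//B3LYP-D3(BJ)/def2-SVP in the gas phase and a reaction energy of -22.4 kcal/mol in electronic energy between the separate, relaxed molecules of the two sides at B3LYP-D3(BJ)/6-31G(d)//B3LYP-D3(BJ)/def2-SVP in the gas phase. The trio of levels then opens with a reaction energy of -20.7 kcal/mol in electronic energy between the separate, relaxed molecules of the two sides at M06-2X/def2-TZVP//B3LYP-D3(BJ)/def2-SVP in the gas phase. It continues with a reaction energy of -22.9 kcal/mol in electronic energy between the separate, relaxed molecules of the two sides at ωB97M-V/def2-TZVP//B3LYP-D3(BJ)/def2-SVP in the gas phase and closes with a reaction energy of -21.0 kcal/mol in electronic energy between the separate, relaxed molecules of the two sides at ωB97X-D/def2-TZVP//B3LYP-D3(BJ)/def2-SVP in the gas phase.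

What remains is the distance of each barrier from the geometry's own level, level by level. For the first single point, from B3LYP-D3(BJ)/def2-SVP to B3LYP/6-31G(d)//B3LYP-D3(BJ)/def2-SVP the barrier, counted from the separated molecules, rises by 12.8 kcal/mol; both barriers are in electronic energy in the gas phase. For the second, from B3LYP-D3(BJ)/def2-SVP to B3LYP-D3(BJ)/6-31G(d)//B3LYP-D3(BJ)/def2-SVP the barrier, counted from the separated molecules, moves by 0.4 kcal/mol: the two values count as about the same; both barriers are in electronic energy in the gas phase. Turning to the trio, from B3LYP-D3(BJ)/def2-SVP to M06-2X/def2-TZVP//B3LYP-D3(BJ)/def2-SVP the barrier, counted from the separated molecules, rises by 7.0 kcal/mol; both barriers are in electronic energy in the gas phase. For its second member, from B3LYP-D3(BJ)/def2-SVP to ωB97M-V/def2-TZVP//B3LYP-D3(BJ)/def2-SVP the barrier, counted from the separated molecules, rises by 6.9 kcal/mol; both barriers are in electronic energy in the gas phase. For its third member, from B3LYP-D3(BJ)/def2-SVP to ωB97X-D/def2-TZVP//B3LYP-D3(BJ)/def2-SVP the barrier, counted from the separated molecules, rises by 9.2 kcal/mol; both barriers are in electronic energy in the gas phase.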